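What happens in this step, `N#Cc1ccc([C@H]2C[C@@H:9]3[CH:6]=[CH:5][C@H:4]2[C:7](=O)[O:8]3)cc1>>O=[C:7]=[O:8].N#Cc1ccc([C@H]2C[CH:9]=[CH:6][CH:5]=[CH:4]2)cc1`, and how high is its barrier?

Two bonds have to break, C4-C7 and C9-O8, and no new bond forms between atoms that were apart. Every other change is a change of order between atoms that stay joined. To see how this works, start with the reactant as drawn. It holds a six-membered carbon ring made of C4, C5, C6, C9, a methylene carbon and the carbon that bears the cyanophenyl group. C5 and C6 are joined by a double bond. C4 and C9 are the two bridgeheads, and a bridge of two atoms spans them: the carbonyl carbon C7 is bonded to C4, the oxygen O8 is bonded to C9, and C7 and O8 are bonded to each other. So the bridge is an ester group tied into the ring at both of its ends.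

Now take the bridge out. C4-C7 breaks and C9-O8 breaks, and the two atoms leave with the carbonyl oxygen as carbon dioxide. In that molecule O8-C7 rises to a double bond. Each bridgehead has lost a bond, and the ring makes up for it. C4-C5 rises to a double bond, C6-C9 rises to a double bond, and C5-C6 drops to a single bond. The six ring atoms all stay, and C9, C6, C5 and C4 now stand in a row as a diene. C4, C5, C6 and C9 each carry one hydrogen on both sides of the arrow, so no hydrogen moves. Of the three stereocentres drawn in the reactant, the carbon with the cyanophenyl group remains as one. The cyano group and the benzene ring are untouched as drawn.

How high is the pass between these two ends? No structure was relaxed in a solvent: each number there rests on single points at the gas-phase geometries and is set against the gas phase; energies are electronic, at B3LYP-D3(BJ)/def2-SVP, the barrier counted from the minimum at the reactant end of the path; 0.5 kcal/mol or less counts as about the same. For this step the calculation finds a barrier of 31.5 kcal/mol in the gas phase. Acetonitrile lowers the barrier by 2.3 kcal/mol in the conductor-like model and lowers it by 2.0 kcal/mol in SMD. Toluene lowers the barrier by 1.2 kcal/mol in the conductor-like model and lowers it by 0.9 kcal/mol in SMD. Of the two solvents in the conductor-like model, acetonitrile gives the lower barrier, by 1.1 kcal/mol. Charges are IAO charges. The labelled atoms as drawn are the bridgeheads C4 and C9, the ring carbons C5 and C6, and the bridge atoms C7 and O8; at them C4-C7 breaks, C9-O8 breaks, C4-C5 rises to a double bond, C6-C9 rises to a double bond, O8-C7 rises to a double bond, and C5-C6 drops to a single bond. Signs aside, the labelled atoms bear about as much charge at the transition state as at the reactant end of the path. Of every 100 steps computed alike whose labelled atoms bear about as much charge, signs aside, at the transition state, acetonitrile in the conductor-like model lowers the barrier in 47, leaves it about the same in 35 and raises it in 18: this step is one of the 47 with the lower barrier; in SMD acetonitrile lowers this step's barrier. This step's gas-phase barrier is better taken from ωB97M-V/def2-TZVP, which on the same geometries gives 38.5 kcal/mol.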